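`C[CH:1](C)[N+:5](C)(C#N)[O-:6]`

The bonds to make and break, C1-O6 and C1-N5, stand in the drawing `C[CH:1](C)[N+:5](C)(C#N)[O-:6]>>C[CH:1](C)[O:6][N:5](C)C#N`. The bonds that change in this step: a carbon-oxygen bond forms and a carbon-nitrogen bond breaks; the members of its class, steps that start from one molecule, drawn from a public data set and recomputed here, share this pattern. Of a structure only the changing bonds, and which of them have an atom in common, decide on membership; 10 non-hydrogen atoms is the largest member's size.

The starting molecule is an amine oxide. N5 carries a formal positive charge and four groups: an isopropyl group through its central carbon C1, a methyl group, a cyano group through the cyano carbon, and O6. O6 is bonded to N5 alone and carries the matching formal negative charge, with the two opposite charges on neighbouring atoms. C1 is a secondary carbon: it bears two methyl groups and one hydrogen, and its fourth bond goes to N5. In the drawing of the reactant, C1 and O6 both hang on N5, with N5 the atom between them. The two changing bonds meet at C1, the one atom that exchanges a partner: nitrogen for oxygen.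

The product is a hydroxylamine ether, and its new bond is C1-O6. O6 now bears C1 and N5. N5 now has no formal charge, and it bears O6, the methyl group and the cyano group.

On geometries from B3LYP-D3(BJ)/def2-SVP throughout: electronic energies in the gas phase, with barriers from the minimum at the reactant end of the path. -2.9 kcal/mol: by so much this step's barrier moves from M06-2X/def2-TZVP, 48.2 kcal/mol, to ωB97M-V/def2-TZVP, 45.3 kcal/mol. Eight of ten of the 145 steps of its class computed alike show a move between -3.2 kcal/mol and +0.1 kcal/mol, with a median of -2.1 kcal/mol: this step lies inside that span. A median move of -2.1 kcal/mol is less than the scatter around it: the allowance counts for more than the median; take the barrier at M06-2X/def2-TZVP of a next step computed alike and add the median of its class; the barrier at ωB97M-V/def2-TZVP should lie within 2.2 kcal/mol of that: eight of ten or more of the counted steps lay inside. If nothing is added, this step's barrier at M06-2X/def2-TZVP is 2.9 kcal/mol off the one at ωB97M-V/def2-TZVP; adding the median gives 46.1 kcal/mol and leaves 0.8 kcal/mol: within the allowance. This step is itself among the 145 steps counted.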